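Ethoxy member: `CCO[C:6]1=[CH:1][CH:7]=[CH:5][C:9](C)(C)[S:2]1>>CCO[C:6](/[CH:1]=[CH:7]\[CH:5]=[C:9](C)C)=[S:2]`. 2-pyridyl member: `C[C:9]1(C)[CH:5]=[CH:7][CH:1]=[C:6](c2ccccn2)[S:2]1>>C[C:9](C)=[CH:5]/[CH:7]=[CH:1]\[C:6](c1ccccn1)=[S:2]`.

The two reactions drawn here belong to one class: read from left to right, each is a six-electron ring opening of a 2H-thiopyran, in which the bond from sulfur to the saturated ring carbon breaks, to an open-chain thiocarbonyl compound with a cis middle double bond.

Note to self: one thing differs between these two, the group on C6. The ethoxy member has an ethoxy group there, bound through its oxygen; the 2-pyridyl member has a 2-pyridyl ring, bound through the ring carbon next to its nitrogen. Everything else in the drawings is shared. Each reactant is a six-membered ring of S2, C6, C1, C7, C5 and C9, with double bonds at C1-C6 and C5-C7. C9 is the saturated ring carbon and carries two methyl groups. In both reactions S2-C9 breaks and no new bond forms. S2-C6 rises to a double bond, C9-C5 rises to a double bond and C7-C1 rises to a double bond, while C5-C7 drops to a single bond and C1-C6 drops to a single bond. C6 is not an end of the breaking bond: it sits next to S2, which is. Each product is an open chain. One end is the thiocarbonyl unit, C6 double-bonded to S2 and still bearing the group; the other end is C9 with its two methyl groups, double-bonded to C5.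

Both kinds of energy rest on the geometries computed at B3LYP-D3(BJ)/def2-SVP, and the harmonic frequencies are computed there too; two barriers that lie 1.0 kcal/mol or less apart count as too close to call; all barriers here come from one level, B3LYP-D3(BJ)/def2-SVP, in the gas phase; a barrier means, for both members, the height above the reactant at its lowest located minimum; a zero-point-corrected energy holds the electronic energy and the zero-point energy of the harmonic vibrations.

In electronic energy one finds a barrier of 16.4 kcal/mol for the ethoxy member and of 24.4 kcal/mol for the 2-pyridyl member: the ethoxy member has the lower barrier, by 8.0 kcal/mol.

In the zero-point-corrected energy the calculation gives 15.2 kcal/mol for the ethoxy member and 23.0 kcal/mol for the 2-pyridyl member; the ethoxy member's is the lower by 7.8 kcal/mol.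

With the change of the kind of energy the ethoxy member's barrier moves by -1.2 kcal/mol and the 2-pyridyl member's by -1.4 kcal/mol; the gap between the two, counted as the 2-pyridyl member's barrier less the ethoxy member's, changes from +8.0 kcal/mol to +7.8 kcal/mol, by 0.2 kcal/mol.

Across 263 counted pairs of 242 reactions in this class, the same change of the kind of energy moves a barrier by 1.3 kcal/mol in the median and a pair's gap by 0.1 kcal/mol, sizes without sign; eight of ten gaps move by 0.2 kcal/mol or less; counted over the 160 pairs whose gap is called in electronic energy: the same order in the zero-point-corrected energy in 158, the other order in none, too close to call in 2; the count takes in this pair too.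

As for a further pair of this class, carry the gap over from electronic energy to the zero-point-corrected energy unchanged and allow 0.2 kcal/mol, which covers eight cases of ten; the barriers themselves move at least twice as far: 1.3 kcal/mol in the median against 0.1 kcal/mol; these numbers are on the change of the kind of energy alone, not on how true the harmonic treatment is.

For this pair the gap's move is 0.2 kcal/mol: within the 0.2 kcal/mol that covers eight cases of ten; the ethoxy member has the lower barrier in electronic energy and in the zero-point-corrected energy alike: the order holds.

How often such an estimate holds was counted on some computed cases of the class; for further cases it may hold less often.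

Outside that comparison, on the same geometries, the more reliable ωB97M-V/def2-TZVP gives electronic barriers of 25.4 kcal/mol for the ethoxy member and 32.8 kcal/mol for the 2-pyridyl member.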